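`O=[C:6]=[CH:4]c1cccs1.Fc1cc(F)cc([CH:7]=[O:3])c1`

Which bonds have to be made and broken among C4, C6, C7 and O3 can be read from the step as drawn: `O=[C:6]=[CH:4]c1cccs1.Fc1cc(F)cc([CH:7]=[O:3])c1>>O=[C:6]1[C@H:4](c2cccs2)[C@H:7](c2cc(F)cc(F)c2)[O:3]1`.

The step drawn here, read from left to right, is a [2+2] cycloaddition of a ketene with a carbonyl compound to a beta-lactone.

Which bonds are new on the product side? Two bonds form, C4-C7 and C6-O3.

Which bonds are gone on the product side? No pair of labelled atoms comes apart, yet two double bonds of the reactant side are lost as double bonds: C4-C6 drops to a single bond, and C7-O3 drops to a single bond.

What does each molecule bring to the step? The ketene `O=[C:6]=[CH:4]c1cccs1` brings C6 and C4, and C6 is its central carbon, doubly bonded to C4 and to an unlabelled oxygen. The aldehyde `[O:3]=[CH:7]c1cc(F)cc(F)c1` brings C7 and O3, its carbonyl carbon and its carbonyl oxygen.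

What sits at the reacting carbons? C4 carries one hydrogen and a thiophene ring, attached through the ring carbon next to sulfur. C7 carries one hydrogen and a phenyl ring with two fluorine atoms, each meta to C7.

What stands on the product side? It holds one molecule, `O=[C:6]1[O:3][C@@H:7](c2cc(F)cc(F)c2)[C@H:4]1c1cccs1`, built on a four-membered ring of C6, C4, C7 and O3. Within that ring, C6 is the carbonyl carbon. C4 and C7 are neighbouring stereocentres, each drawn with a defined configuration.

For both reaction energies the reactant side's energy is taken off the product side's: a difference between the separate, relaxed molecules of the two sides; in this class two molecules become one; the level is B3LYP-D3(BJ)/def2-SVP in the gas phase, for geometries and harmonic frequencies too; 298.15 K, every species an ideal gas at 1 atm. For this step the calculation gives a reaction energy of -28.5 kcal/mol in electronic energy and of -11.3 kcal/mol in free energy: its correction is +17.2 kcal/mol. The entropy term alone comes to +13.9 kcal/mol: the product is one molecule where two moved and turned freely, and that motion is now vibration; the rest of the correction, +3.3 kcal/mol, is zero-point energy and thermal enthalpy. Leaving the class aside and counting all 22,021 computed steps in which two molecules become one, none larger than 28 non-hydrogen atoms, the middle one of the corrections is +18.1 kcal/mol; four in five stay between +16.1 kcal/mol and +19.7 kcal/mol; without a class to go by, the estimate is the electronic reaction energy plus 18.1 kcal/mol, give or take 2.0 kcal/mol. That margin comes from the classes counted, most of them cycloadditions, and does not hold for every class: many steps that join two molecules add only about 15 kcal/mol. In this one class 383 steps are counted: median correction +18.2 kcal/mol, four fifths of them between +17.1 kcal/mol and +19.0 kcal/mol; this step lies inside that range. The class's rule gives a further step's reaction energy in free energy as its electronic reaction energy plus 18.2 kcal/mol, give or take 1.1 kcal/mol, as far as that range reaches from the median; it is the correction's spread that the margin measures: how accurate the reaction energy is at this level is another matter. Worked on this step, the rule by the count of molecules gives -10.4 kcal/mol; computed: -11.3 kcal/mol; 0.9 kcal/mol apart, inside the count's margin of 2.0 kcal/mol. The class's rule, worked likewise: -28.5 kcal/mol plus 18.2 kcal/mol gives -10.3 kcal/mol, 1.0 kcal/mol from the computed -11.3 kcal/mol, inside the class's margin of 1.1 kcal/mol; on this step the rule by the count of molecules is the closer of the two.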